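Student: When someone quotes the barrier for this hydrogen shift, which number do they mean?

Tutor: Let us begin with the drawn structures. The reactant `C#C[C:7]1=[CH:1][CH:6]=[CH:3]C[CH2:4]1` is a six-membered ring that bears an ethynyl group on C7. C7 is double bonded to C1, and C6 is double bonded to C3. Next to C7 sits the saturated carbon C4, which carries H4. In the step, H4-C4 breaks and H4-C3 forms. In the drawing C4-C7 rises to a double bond, as does C1-C6. C7-C1 drops to a single bond, and so does C6-C3. The product `C#C[C:7]1=[CH:4]C[CH2:3][CH:6]=[CH:1]1` keeps the ethynyl group on C7 and again has two ring double bonds next to each other.

Somebody with nothing but these drawings made a forecast. The forecaster reasoned that the hydrogen travels from one end of a five-carbon chain to the other over a diene kept cisoid by the ring. It reasoned that the ring keeps the hydrogen away from its destination, so that puckering and stretching of the bond to hydrogen should be costly. The ethynyl group was expected to give some relief by spreading out whatever character develops at C7. For the reaction energy, the forecaster argued that the ethynyl group moves from a terminal carbon of the diene to an internal one. It thought that cross conjugation should stabilise the product less than the linear arrangement stabilises the reactant, so that the product would lie above the reactant.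

Now a convention is needed: energies are given in electronic energy at ωB97M-V/def2-TZVP//B3LYP-D3(BJ)/def2-SVP in the gas phase, unless something else is named, and a barrier is counted from the reactant at its lowest located minimum. For the saddle point of this shift the calculation finds a 45.4 kcal/mol barrier in electronic energy above the reactant at its lowest located minimum at ωB97M-V/def2-TZVP//B3LYP-D3(BJ)/def2-SVP in the gas phase. On the height of that climb, the blind forecast of 37.0 kcal/mol for the barrier in electronic energy above the reactant at its lowest located minimum at ωB97M-V/def2-TZVP//B3LYP-D3(BJ)/def2-SVP in the gas phase came out 8.4 kcal/mol too low. The blind forecast of 2.0 kcal/mol for the reaction energy in electronic energy between the separate, relaxed molecules of the two sides at ωB97M-V/def2-TZVP//B3LYP-D3(BJ)/def2-SVP in the gas phase came out 0.7 kcal/mol too high, which counts as a hit.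

The starting point of the count comes next. Counting from the end of the path itself leads to a 45.4 kcal/mol barrier in electronic energy above the minimum at the reactant end of the path at ωB97M-V/def2-TZVP//B3LYP-D3(BJ)/def2-SVP in the gas phase.

What remains is the level of theory, with the geometries left untouched: with the saddle point and the minima on both sides kept as optimised at B3LYP-D3(BJ)/def2-SVP, the barrier in electronic energy above the reactant at its lowest located minimum in the gas phase comes to 44.7 kcal/mol at B3LYP-D3(BJ)/def2-SVP, 45.4 kcal/mol at B3LYP-D3(BJ)/def2-TZVP, 45.6 kcal/mol at M06-2X/def2-TZVP, 42.8 kcal/mol at PBE0-D3(BJ)/def2-SVP and 45.4 kcal/mol at ωB97M-V/def2-TZVP. Against the geometry's own level, in electronic energy in the gas phase, the change from B3LYP-D3(BJ)/def2-SVP to B3LYP-D3(BJ)/def2-TZVP//B3LYP-D3(BJ)/def2-SVP moves the barrier, counted from the reactant at its lowest located minimum, by 0.7 kcal/mol, which counts as about the same. With another functional, in electronic energy in the gas phase, the change from B3LYP-D3(BJ)/def2-SVP to M06-2X/def2-TZVP//B3LYP-D3(BJ)/def2-SVP moves the barrier, counted from the reactant at its lowest located minimum, by 0.9 kcal/mol, which counts as about the same. And finally, in electronic energy in the gas phase, the change from B3LYP-D3(BJ)/def2-SVP to PBE0-D3(BJ)/def2-SVP//B3LYP-D3(BJ)/def2-SVP lowers the barrier, counted from the reactant at its lowest located minimum, by 1.9 kcal/mol.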